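`C[C:7](C)=[CH:5][C:9](=[O:3])[NH:6]N`

Four atoms make up the ring in which the bonds change at the saddle point: N6, C9, C5 and C7. In the reactant `C[C:7](C)=[CH:5][C:9](=[O:3])[NH:6]N`, N6 is the nitrogen attached to the carbonyl carbon C9; it carries one hydrogen and the terminal amino group. C9 is joined to C5, and C5 is joined by a double bond to C7, the carbon that bears the two methyl groups. In the product `C[C:7](C)([CH:5]=[C:9]=[O:3])[NH:6]N`, the same nitrogen stands on C7, and C5, C9 and O3 make up a chain of two cumulated double bonds. Reading one structure against the other gives the changes. N6-C7 forms. N6-C9 breaks. C7-C5 drops to a single bond, and C9-C5 rises to a double bond. The hydrazinyl group thus passes from one end of a chain of three carbon atoms to the other, and no atom outside this chain and the migrating nitrogen changes its neighbours.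

The saddle point and the minima on both sides of it were optimised at one level only, and every other level enters as a single point on those structures. Two questions are open for this case. How high is the barrier of this migration at each level? By how much does the number move when the level is exchanged while the structures are kept?

The convention comes before any energy: the level is B3LYP-D3(BJ)/def2-SVP in the gas phase and the energies are given in electronic energy, unless something else is named; a barrier is counted from the minimum at the reactant end of the path. For the barriers themselves, keeping the structures of the saddle point and of the minima on both sides as B3LYP-D3(BJ)/def2-SVP gave them, the barrier in electronic energy above the minimum at the reactant end of the path in the gas phase is 54.4 kcal/mol at B3LYP-D3(BJ)/def2-SVP, 55.8 kcal/mol at B3LYP/def2-SVP, 56.5 kcal/mol at M06-2X/def2-TZVP and 54.8 kcal/mol at ωB97M-V/def2-TZVP.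

The reaction energy is a separate matter and is taken through the levels in the same order. At the level of the geometry the calculation gives a reaction energy in electronic energy between the minima at the two ends of the path at B3LYP-D3(BJ)/def2-SVP in the gas phase that comes to 26.0 kcal/mol. Next the calculation gives a reaction energy in electronic energy between the minima at the two ends of the path at B3LYP/def2-SVP//B3LYP-D3(BJ)/def2-SVP in the gas phase that comes to 27.7 kcal/mol. The third level yields a reaction energy in electronic energy between the minima at the two ends of the path at M06-2X/def2-TZVP//B3LYP-D3(BJ)/def2-SVP in the gas phase that comes to 22.7 kcal/mol. The fourth level yields a reaction energy in electronic energy between the minima at the two ends of the path at ωB97M-V/def2-TZVP//B3LYP-D3(BJ)/def2-SVP in the gas phase that comes to 22.8 kcal/mol.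

What remains is the displacement of the barrier against the geometry's own level, again one level after another. According to the calculation, going from B3LYP-D3(BJ)/def2-SVP to B3LYP/def2-SVP//B3LYP-D3(BJ)/def2-SVP, in electronic energy in the gas phase, raises the barrier, counted from the minimum at the reactant end of the path, by 1.4 kcal/mol. For the next level, going from B3LYP-D3(BJ)/def2-SVP to M06-2X/def2-TZVP//B3LYP-D3(BJ)/def2-SVP, in electronic energy in the gas phase, raises the barrier, counted from the minimum at the reactant end of the path, by 2.1 kcal/mol. For the remaining level, going from B3LYP-D3(BJ)/def2-SVP to ωB97M-V/def2-TZVP//B3LYP-D3(BJ)/def2-SVP, in electronic energy in the gas phase, moves the barrier, counted from the minimum at the reactant end of the path, by 0.4 kcal/mol, which counts as about the same.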